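In the reaction as drawn, `C[N-:7][N+:9]#[C:5]c1cccc(Cl)c1.COC(=O)[C:4]#[N:8]>>COC(=O)[c:4]1[n:7](C)[n:9][c:5](-c2cccc(Cl)c2)[n:8]1`, a methyl group sits on N7, a chlorine-bearing phenyl ring sits on C5, and an ester group sits on C4, while N8 and N9 are the unsubstituted atoms. As drawn, from left to right, this step is a 1,3-dipolar cycloaddition of a nitrile imine to a cyano group. Partner A is `C[N-:7][N+:9]#[C:5]c1cccc(Cl)c1`, which bears C5, N7 and N9, and partner B is `COC(=O)[C:4]#[N:8]`, which bears C4 and N8. Partner A is drawn with a negative formal charge on N7 and a positive formal charge on N9, and its C5-N9 link is drawn as a triple bond. Partner B likewise has N8-C4 drawn as a triple bond. Two bonds have to form, C5-N8 and N7-C4. The product, `COC(=O)c1nc(-c2cccc(Cl)c2)nn1C`, contains a five-membered ring that carries the methyl group, the ester group and the chlorine-bearing phenyl ring.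

Several questions are open at this point. How long are the two new contacts at the transition state, and how far has each one come? Does one run ahead of the other, or do they advance in concert? Which partner gives up electrons, and what does it cost to bend each partner into shape?

The optimised saddle point has 2.18 Å for C5-N8 and 2.25 Å for N7-C4 at the transition state. The same two contacts end up with C5-N8 measuring 1.36 Å at the product end of the path and N7-C4 measuring 1.37 Å. The motion across the saddle point is carried by a single imaginary frequency of 293i cm-1, and N7-C4 makes up 54% of the stretching of the two forming bonds in the imaginary mode.

Distances alone leave the progress of each bond open, so bond orders come next. Bond orders are Wiberg bond orders in the IAO basis and charges are IAO charges, at B3LYP-D3(BJ)/def2-SVP. The new contacts show a bond order of 0.25 for C5-N8 at the transition state and a bond order of 0.22 for N7-C4, and the two forming bonds have made 18% of their change in bond order on average. The two bonds drawn as triple in the partners show a bond order of 2.07 for C5-N9 and a bond order of 2.60 for N8-C4. On the position of the saddle point, this is an early transition state. As for the timing, at the transition state, C5-N8 and N7-C4 are about equally far along. Along the path C5-N8 and N7-C4 change together, and the path has a single stage.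

Now the direction of electron flow. Partner A has given up 0.15 e of charge at the transition state, and partner B has taken up 0.15 e of charge at the transition state. Among the frontier orbitals, the gap from the HOMO of partner B to the LUMO of partner A at B3LYP-D3(BJ)/def2-SVP, 7.2 eV, is larger than the gap from the HOMO of partner A to the LUMO of partner B at B3LYP-D3(BJ)/def2-SVP, 3.9 eV.

The cost of reaching this geometry is the next matter. The level is PBE0-D3(BJ)/def2-TZVP//B3LYP-D3(BJ)/def2-SVP in the gas phase, the energies are given in electronic energy and a barrier is counted from the complex of the two partners, unless something else is named. For the bending of the two partners, the electronic distortion energy of partner B at B3LYP-D3(BJ)/def2-SVP in the gas phase, 3.2 kcal/mol, is smaller than that of partner A, 13.0 kcal/mol. Set against that cost stands an electronic interaction energy of -18.9 kcal/mol between the two distorted partners at the transition state at B3LYP-D3(BJ)/def2-SVP in the gas phase.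

How high is the step, and where does it end? The calculation gives a barrier of 6.9 kcal/mol in electronic energy above the complex of the two partners at PBE0-D3(BJ)/def2-TZVP//B3LYP-D3(BJ)/def2-SVP in the gas phase. The path closes with a -91.2 kcal/mol reaction energy in electronic energy between the minima at the two ends of the path at PBE0-D3(BJ)/def2-TZVP//B3LYP-D3(BJ)/def2-SVP in the gas phase. For steps much like this one the more reliable ωB97M-V/def2-TZVP puts the reaction energy about 3 kcal/mol higher than PBE0-D3(BJ)/def2-TZVP does, which would make it about -88 kcal/mol for this step.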